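What could the forecaster see, and what not? It saw the structures, the bonds that change, the level and the medium, and no number of the calculation. Partner A is `[O:5]=[N+:6]([O-:2])C(F)(F)F`, which bears O2, O5 and N6, and partner B is `[CH2:4]=[CH:3]OC`, which bears C3 and C4. The drawings show O2 and O5 on N6, the methoxy group on C3, and C4 as the terminal carbon of the double bond. O5-C4 forms, O2-C3 forms, and the product holds a ring of five atoms: O2, N6, O5, C4 and C3. What must be settled from there? Four things: the two lengths at the transition state, its place on the path, and the barrier.

The forecaster reasoned that the methoxy group would push electron density onto C4. It reasoned that the trifluoromethyl group would pull density away from the nitro oxygens. The forecaster concluded that the contact between C4 and an oxygen should dominate the transition state. The forecaster expected O5-C4 to be the shorter of the two forming bonds, and it expected O2-C3 to be noticeably longer. The forecaster argued that the nitro group would have to surrender much of its stabilisation to react. It thought that this cost should weigh on the barrier despite the help of both substituents. The forecaster judged that the saddle point should be central on the path, with a product ring of only modest stabilisation.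

Now the calculation. What lies between the complex and the product? The path runs in one stage.

How long is the bond to the terminal carbon at the saddle point? The optimised structure has O5-C4 at 1.94 Å at the transition state. The forecast of 2.02 Å for O5-C4 was 0.08 Å too long, which counts as a hit. The bond to the methoxy-bearing carbon needs its own answer. Here the computed structure has O2-C3 at 2.06 Å. The forecast of 2.40 Å for O2-C3 was 0.34 Å too long. What is the yardstick for these two lengths? The path ends with O5-C4 at 1.43 Å at the product end of the path and O2-C3 at 1.44 Å.

A length is one measure; how much bonding exists at that point asks for a second. Charges are IAO charges and bond orders are Wiberg bond orders in the IAO basis, at B3LYP-D3(BJ)/def2-SVP. The new links appear as O5-C4 with a bond order of 0.48 at the transition state and O2-C3 with a bond order of 0.36. And what of the bonds the partners brought with them? Those appear as O5-N6 with a bond order of 1.24, C4-C3 with a bond order of 1.36 and N6-O2 with a bond order of 1.23. How far have the forming bonds come? O5-C4 has covered 50% of the way to its product bond order, and O2-C3 has covered 40% of the way to its product bond order. On average the two forming bonds stand at 45% of their change in bond order, and the structure has a synchronicity of 0.88 at the transition state. The blind forecast that the transition state would be central holds: the saddle point is central.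

What remains is the height of the climb, and a sceptic wants the terms of the count settled beforehand. The level is ωB97X-D/def2-TZVP//B3LYP-D3(BJ)/def2-SVP in the gas phase and the energies are given in electronic energy, unless something else is named; a barrier is counted from the complex of the two partners. What do the partners pay to reach their shapes at the saddle point, and what do they get back from each other? The 23.2 kcal/mol of electronic energy to distort partner A, the 11.9 kcal/mol of electronic energy to distort partner B and the electronic interaction energy of -20.8 kcal/mol between them add up to the barrier of 14.3 kcal/mol in electronic energy above the separated molecules at B3LYP-D3(BJ)/def2-SVP in the gas phase. The second starting point gives a barrier in electronic energy above the complex of the two partners at B3LYP-D3(BJ)/def2-SVP in the gas phase that comes to 20.6 kcal/mol. The depth of the complex is no sharp number here: in a double-zeta basis close partners borrow each other's basis functions, and that lowers both the complex and the transition state by a few kcal/mol against the separated molecules. Does a surrounding medium shift the figure for the separated molecules? Going from the gas phase to the SMD (solvation model based on density) continuum model of acetonitrile at B3LYP-D3(BJ)/def2-SVP, in electronic energy, moves the barrier, counted from the separated molecules, by 0.7 kcal/mol, which counts as about the same, and going from the gas phase to the SMD (solvation model based on density) continuum model of toluene at B3LYP-D3(BJ)/def2-SVP, in electronic energy, moves the barrier, counted from the separated molecules, by 0.1 kcal/mol, which counts as about the same. And how do the two ends of the path stand to one another? The path closes with a reaction energy in electronic energy between the minima at the two ends of the path at ωB97X-D/def2-TZVP//B3LYP-D3(BJ)/def2-SVP in the gas phase that comes to -15.7 kcal/mol.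

Which height, then, answers the last question? The calculation arrives at a barrier in electronic energy above the complex of the two partners at ωB97X-D/def2-TZVP//B3LYP-D3(BJ)/def2-SVP in the gas phase that comes to 26.2 kcal/mol. The blind forecast of 24.0 kcal/mol for the barrier in electronic energy above the complex of the two partners at ωB97X-D/def2-TZVP//B3LYP-D3(BJ)/def2-SVP in the gas phase was 2.2 kcal/mol too low.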